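Where between reactants and product does the transition state of this ring closure lie? Look at the step as drawn: `C[C:6]1=[N+:3]([O-:4])CCC1.[CH2:1]=[S:2]>>C[C@:6]12CCC[N:3]1[O:4][CH2:1][S:2]2`. The step drawn here, read from left to right, is a 1,3-dipolar cycloaddition of a nitrone to a thiocarbonyl group. Partner A is `C[C:6]1=[N+:3]([O-:4])CCC1`, which bears N3, O4 and C6, and partner B is `[CH2:1]=[S:2]`, which bears C1 and S2.

Read the left side with me. Partner A is a ring of five atoms, with a methyl group on C6, a formal plus charge on N3 and a formal minus charge on O4. Partner B is a methylene end, C1, double-bonded to S2. What has to change? Two bonds form, C6-S2 and O4-C1. C6-N3 drops to a single bond, and S2-C1 drops to a single bond. The product has two rings of five atoms that share one bond.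

How long are the new bonds at the saddle point, and how far has each come? Start with the distances: the optimised structure has lengths of 2.60 Å for C6-S2 and 1.92 Å for O4-C1 at the transition state. Now a word on terms: by bond order is meant the Wiberg bond order in the IAO basis, by charge the IAO charge, at B3LYP-D3(BJ)/def2-SVP. The new bonds stand at C6-S2 with a bond order of 0.27 at the transition state and O4-C1 with a bond order of 0.47. And the two drawn double bonds? There you find C6-N3 with a bond order of 1.41 and S2-C1 with a bond order of 1.48. C6-S2 stands at 25% of its change in bond order, and O4-C1 stands at 39% of its change in bond order. There is your opening question settled: this is an early transition state. The path has a single stage.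

Which partner gives electrons on the way there? On the sulfur side you find -0.12 e on S2 at the reactant end of the path and -0.23 e on S2 at the transition state. On the oxygen side you find -0.48 e on O4 at the reactant end of the path and -0.39 e on O4 at the transition state.

Now we turn to energies, and one convention comes first: unless the sentence names something else, read every energy as electronic energy at ωB97M-V/def2-TZVP on geometries from B3LYP-D3(BJ)/def2-SVP in the gas phase and every barrier as measured from the separated molecules. What about the frontier orbitals? The gap from the HOMO of partner A to the LUMO of partner B at B3LYP-D3(BJ)/def2-SVP, 3.0 eV, is smaller than the gap from the HOMO of partner B to the LUMO of partner A at B3LYP-D3(BJ)/def2-SVP, 6.0 eV.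

And what does it cost to bend each partner into shape? The electronic distortion energy of partner A at B3LYP-D3(BJ)/def2-SVP in the gas phase, 9.8 kcal/mol, is larger than that of partner B, 7.1 kcal/mol. Against that cost stands an electronic interaction energy of -28.2 kcal/mol between the two distorted partners at the transition state at B3LYP-D3(BJ)/def2-SVP in the gas phase.

How high is the barrier, then? The calculation gives a -7.7 kcal/mol barrier above the separated molecules, in electronic energy at ωB97M-V/def2-TZVP//B3LYP-D3(BJ)/def2-SVP in the gas phase. The same saddle point also carries a 1.8 kcal/mol barrier above the complex of the two partners, in electronic energy at ωB97M-V/def2-TZVP//B3LYP-D3(BJ)/def2-SVP in the gas phase. The minus sign means that the saddle point lies below the separated molecules, which first bind to a complex 9.5 kcal/mol below them.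

Where does the step end? It closes with a -31.6 kcal/mol reaction energy between the separate, relaxed molecules of the two sides, in electronic energy at ωB97M-V/def2-TZVP//B3LYP-D3(BJ)/def2-SVP in the gas phase.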